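Which bonds change, and between which named atoms, in the step `C[C:1]1=[CH:5][CH2:8][CH2:6][CH:3]=[C:10]1F.O=C1OC(=O)[CH:9]=[CH:11]1>>C[c:1]1[cH:5][cH:8][cH:6][cH:3][c:10]1F.O=C1OC(=O)[CH2:9][CH2:11]1`? The six-membered ring of `C[C:1]1=[CH:5][CH2:8][CH2:6][CH:3]=[C:10]1F` carries a methyl group on C1 and a fluorine on C10, and these two carbons are bonded to each other. C1 is double-bonded to C5, C10 is double-bonded to C3, and the two ring methylene carbons, C8 and C6, are bonded to each other and lie between C5 and C3. In the five-membered ring of `O=C1[CH:11]=[CH:9]C(=O)O1`, a cyclic anhydride, the alkene carbons C9 and C11 each bear one hydrogen and one carbonyl group. The step drawn here, read from left to right, is a transfer of two hydrogens from a dihydroarene to an alkene, drawn as one step. The hydrogens concerned are H8 on C8 and H6 on C6, and each of these two carbons bears one further hydrogen. H8-C8 breaks and H8-C11 forms. C6-H6 breaks and H6-C9 forms. C11-C9 drops to a single bond, while C8-C6, C8-C5 and C6-C3 gain double-bond character. On the right stand `C[c:1]1[cH:5][cH:8][cH:6][cH:3][c:10]1F`, with a new benzene ring in which C1-C5 and C3-C10 are ring bonds and C5, C8, C6 and C3 each bear one hydrogen, and `O=C1[CH2:11][CH2:9]C(=O)O1`, in which C9 and C11 are methylene carbons. Both barriers count from the separated molecules, at B3LYP-D3(BJ)/def2-SVP in the gas phase, with geometries and harmonic frequencies of that level; in this class two molecules meet at the saddle point. A barrier with zero-point energy is the electronic barrier plus the change in the energy that vibrations retain at absolute zero. This step's correction, -3.8 kcal/mol, is the barrier with zero-point energy, 12.5 kcal/mol, less the electronic barrier, 16.3 kcal/mol. 50 steps counted for the class: a median correction of -3.1 kcal/mol, four in five between -3.6 kcal/mol and -2.4 kcal/mol; this step's correction lies under that range. The rule to carry over: electronic barrier less 3.1 kcal/mol gives the barrier with zero-point energy, within 0.7 kcal/mol for at least four in five counted steps. 16.3 kcal/mol less 3.1 kcal/mol leaves 13.2 kcal/mol; computed: 12.5 kcal/mol; the gap, 0.7 kcal/mol, lies inside the margin; the margin is the longer of that range's two sides from the median, so a step beyond the end nearer the median can still lie inside it. On the same geometries the more reliable ωB97M-V/def2-TZVP gives this step an electronic barrier of 28.1 kcal/mol.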